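Both reactions share one partner, `CS(=O)(=O)C#N`, and one pattern of bond making, written for the methoxycarbonyl member as `COC(=O)[C:2](C)=[N+:1]=[N-:5].CS(=O)(=O)[C:8]#[N:7]>>COC(=O)[C@:2]1(C)[N:1]=[N:5][N:7]=[C:8]1S(C)(=O)=O`. In each, C2 carries a methyl group and is bound to N1, and N1 is bound to the terminal N5. In each, two bonds form: C2-C8 and N5-N7. The product ring has five members, with C2, N1, N5, N7 and C8 in it.

What differs between the two? Only the group on C2: methoxycarbonyl in `COC(=O)[C:2](C)=[N+:1]=[N-:5]`, acetyl in `CC(=O)[C:2](C)=[N+:1]=[N-:5]`. C2 gains a bond in the step, and the varied group sits directly on that atom. N5, the other atom of the diazo unit that gains a bond, stands two bonds away from C2.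

Does this one change touch the barrier, and by how much? What follows is electronic energy at ωB97M-V/def2-TZVP on geometries from B3LYP-D3(BJ)/def2-SVP in the gas phase, with each barrier counted from the separated molecules, wherever nothing else is named. From the methoxycarbonyl member to the acetyl member the barrier in electronic energy above the separated molecules at ωB97M-V/def2-TZVP//B3LYP-D3(BJ)/def2-SVP in the gas phase goes up by 1.3 kcal/mol, from 9.6 kcal/mol to 10.9 kcal/mol.

What do the two transition states look like? In each member the reacting atoms form a ring of five atoms, and the carbonyl group on C2 is s-cis. The bond orders are of Wiberg's kind, in the IAO basis and the charges are IAO charges, at B3LYP-D3(BJ)/def2-SVP.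

The varied group stands on C2, and the bond to ask about now is C2-C8. Has it come further than N5-N7, the bond at the other end of the ring? At the transition state of the methoxycarbonyl member, C2-C8 is further along than N5-N7. In the other member, at the transition state of the acetyl member, C2-C8 is further along than N5-N7.

How long are these two bonds in each member, and what charges sit on the four atoms that join? The two members are about the same in the C2-C8 distance, the N5-N7 distance, the charge on C2, the charge on N5, the charge on C8 and the charge on N7, all at the transition state.

Where on the path do the saddle points lie? The transition state is early in both members.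

Where does the step end? The reaction energy in electronic energy between the separate, relaxed molecules of the two sides at ωB97M-V/def2-TZVP//B3LYP-D3(BJ)/def2-SVP in the gas phase for the methoxycarbonyl member, -18.3 kcal/mol, and that for the acetyl member, -17.6 kcal/mol, are about the same.

What remains is the barrier on the energies of the geometry's own method. The barrier in electronic energy above the separated molecules at B3LYP-D3(BJ)/def2-SVP in the gas phase for the methoxycarbonyl member, 1.1 kcal/mol, is lower than that for the acetyl member, 4.3 kcal/mol.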